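Start with the groups: in `N/[CH:2]=[CH:7]/[C:6](=[O:8])[O:5]O>>N[CH:2]([O:5]O)[CH:7]=[C:6]=[O:8]`, an amino group sits on C2, and C6, the neighbour of C7, carries the carbonyl oxygen O8 and the peroxy oxygen O5, with a second oxygen and its hydrogen beyond O5. The class of this step gathers steps that start from one molecule, drawn from two public data sets and recomputed at one level, in each of which, as here, a carbon-oxygen bond forms, a carbon-oxygen bond breaks, a carbon-carbon single bond becomes a double bond and a carbon-carbon double bond becomes a single bond. Membership goes by the changing bonds and by which of them share an atom, not by what else the molecule bears; the largest member has 10 non-hydrogen atoms. What is the reactant, then? It is a peroxy acid: C2 and C7, each with one hydrogen, share a double bond, and C7 is joined by a single bond to the carbonyl carbon C6. Which bonds change? Watch O5, the atom at the centre of the step: C2-O5 forms and C6-O5 breaks. Along the carbon chain, C7-C2 drops to a single bond and C6-C7 rises to a double bond. Where do the reacting atoms meet? At the saddle point, C2, C7, C6 and O5 form a four-membered ring, and O8 lies outside it. And what is new in the product? C2 now bears the amino group, one hydrogen and a hydroperoxy group attached through O5, while C7, C6 and O8 make up a ketene, with C6 double-bonded to both neighbours. One level throughout, B3LYP-D3(BJ)/def2-SVP, gas phase, geometries and harmonic frequencies included; in this class one molecule passes through the saddle point; each barrier is taken from the minimum at the reactant end of the path. No vibration is ever at rest; what all of them keep at absolute zero is the zero-point energy, and its change enters the barrier. -1.3 kcal/mol: that is the correction of this step, whose barrier is 47.6 kcal/mol in electronic energy and 46.3 kcal/mol with zero-point energy. 284 steps of the class are counted: their median correction is -2.5 kcal/mol, and four of five run from -3.2 kcal/mol to -1.6 kcal/mol; this step's correction lies over that range. To estimate a further step of this class, take 2.5 kcal/mol off its electronic barrier and expect to be within 0.9 kcal/mol, as for at least four in five counted steps. On this step the rule predicts 45.1 kcal/mol, the calculation finds 46.3 kcal/mol, 1.2 kcal/mol away, outside the margin.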